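`O=[C:1]([CH:6]=[N+:4]=[N-:5])[CH2:7]Cc1ccoc1`

Three bonds have to be made or broken, C7-C6, C7-C1 and C6-N4, and you can read them off the reaction as drawn: `O=[C:1]([CH:6]=[N+:4]=[N-:5])[CH2:7]Cc1ccoc1>>[N:5]#[N:4].O=[C:1]=[CH:6][CH2:7]Cc1ccoc1`. As drawn, from left to right, this step is a Wolff rearrangement. What is the starting molecule? It is an open chain built around a carbonyl carbon, C1. C1 bears the carbonyl oxygen and has two carbon neighbours. One is C6, a carbon with one hydrogen that carries the diazo group: C6 is double-bonded to N4, and N4 is double-bonded to N5, with a formal plus charge on N4 and a formal minus charge on N5. The other neighbour is C7, a methylene carbon. From C7 a second methylene group leads to a furan ring, five atoms with one oxygen, joined through a ring carbon that has no bond to the ring oxygen. That ring and the second methylene group carry no labels, and none of their bonds stands among the bonds that change. What happens at the reacting atoms? C6-N4 breaks, and N4 and N5 depart as a molecule of their own, with N4-N5 a triple bond and both formal charges gone. C7-C1 breaks as well, and C7-C6 is the new bond, in the same step. C1-C6 rises to a double bond. What does each atom bear in the product? C1 now has two double bonds, one to its oxygen and one to C6, the arrangement of a ketene. C6 keeps its hydrogen and now bears C7 where it bore N4. Barriers from the reactant at its lowest located minimum, in electronic energy, in the gas phase, on geometries optimised at B3LYP-D3(BJ)/def2-SVP. 43.4 kcal/mol at B3LYP-D3(BJ)/def2-SVP, 33.0 kcal/mol at ωB97M-V/def2-TZVP: this step's barrier moves by -10.4 kcal/mol between the two. Its class, 101 steps computed alike, has a median of -10.2 kcal/mol for that change, with eight of ten from -11.1 kcal/mol to -8.2 kcal/mol: this step lies inside that span. In eight of ten or more of these steps the class's median, added to the barrier at B3LYP-D3(BJ)/def2-SVP, gave the barrier at ωB97M-V/def2-TZVP to within 2.0 kcal/mol: on a next step of the class computed alike allow for that much. For this step the sum is 33.2 kcal/mol and the barrier at ωB97M-V/def2-TZVP 33.0 kcal/mol: 0.2 kcal/mol apart, within the allowance; without the median added the miss is 10.4 kcal/mol; this step is itself among the 101 steps counted.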